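Which bonds have to be made and which broken in `COC[C@@]1(C)C[C@@H:2]2[CH:6]=[N:7][C@@:4]1(C)[N:1]=[N:5]2>>COC[C@@]1(C)C[CH:2]=[CH:6][N:7]=[C:4]1C.[N:5]#[N:1]`?

The step drawn here, read from left to right, is a retro-Diels-Alder loss of dinitrogen from the bicyclic adduct of an azine and an alkene.

Two bonds break, C4-N1 and N5-C2, and no bond forms between atoms that were unconnected in the reactant. The other four changes are changes of order in bonds that stay in place. C4-N7 rises to a double bond. C2-C6 rises to a double bond. N1-N5 rises to a triple bond. C6-N7 drops to a single bond.

Now look at the reactant, `COC[C@@]1(C)C[C@@H:2]2[CH:6]=[N:7][C@@:4]1(C)[N:1]=[N:5]2`. It is bicyclic, with two bridgehead carbons, C2 and C4, joined by three bridges of two atoms each, and any two of these bridges make a six-membered ring. One bridge is the pair N1 and N5, doubly bonded to each other, with N1 on C4 and N5 on C2. The second is the pair C6 and N7, also doubly bonded, with C6 on C2 and N7 on C4. The third is all carbon: a methylene group on C2 and a quaternary carbon on C4. That quaternary carbon carries a methyl group and a methoxymethyl group, and none of its bonds changes. C2 bears one hydrogen, C6 bears one hydrogen, and C4 bears a methyl group and no hydrogen.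

The products are dinitrogen, `N#N`, and `COC[C@@]1(C)C[CH:2]=[CH:6][N:7]=[C:4]1C`. With the nitrogen bridge lost, what remains is one six-membered ring containing N7, and its new feature is the pair of double bonds at C2 and C4. C2 and C6 each still bear their one hydrogen, and C4 now has three neighbours: N7, its methyl group and the quaternary carbon.

Counted from the reactant at its lowest located minimum; in this class one molecule passes through the saddle point; all at B3LYP-D3(BJ)/def2-SVP, geometries and harmonic frequencies too, as an ideal gas at 298.15 K and 1 atm. Added here are the changes in zero-point energy and thermal enthalpy and the entropy term, which is minus the temperature times the change in entropy. 7.1 kcal/mol in electronic energy, 5.1 kcal/mol in free energy: a correction of -2.0 kcal/mol. By itself the entropy term is -0.5 kcal/mol: on one molecule's way to the saddle point, translation and nearly all rotation stay as they were. 214 reactions of the class are counted: their median correction is -2.2 kcal/mol, and four of five run from -2.4 kcal/mol to -1.9 kcal/mol; here it lies inside that range. Taking 2.2 kcal/mol off the electronic barrier of each of these reactions gave the one in free energy to within 0.3 kcal/mol in at least four cases in five: the margin to keep. 7.1 kcal/mol less 2.2 kcal/mol leaves 4.9 kcal/mol; computed: 5.1 kcal/mol; the gap, 0.2 kcal/mol, lies inside the margin.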